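The forecaster could see the two reactants, `C[C:8](=O)[OH:9]` and `C/[CH:6]=[CH:4]/N`, the product `C[C:8](=O)[C@@H:4](N)[C@H:6](C)[OH:9]`, and the list of bonds that change. It could see no geometry of the saddle point and no energy.

The drawn structures already fix the outline. C8 is the carbonyl carbon of the acid and O9 its hydroxyl oxygen. C4 is the alkene carbon that bears the amino group, and C6 is the alkene carbon that bears a methyl group. Between reactants and product C8-C4 forms, O9-C6 forms and C8-O9 breaks. The C4-C6 bond, drawn double in the reactant, drops to a single bond in the product. The hydrogen on O9 is still on O9 in the product, and the carbonyl group on C8 is still there as well. The four reacting atoms C8, O9, C6 and C4 therefore make up a ring of four at the transition state.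

From this the forecaster reasoned that two new bonds would have to grow within a four-membered arrangement of poor orbital overlap while the old one stretches, and that such a step should be costly. The forecaster argued that the amino group would polarise the alkene so that C6 should be the nucleophilic carbon. It reasoned that the acyl carbon C8 is asked to bond to C4 instead, so the amino group should give no help with developing charge. The forecaster judged that the hydroxyl oxygen should be a poor leaving partner from a carbonyl carbon in the absence of protonation. A high barrier was therefore expected. For the geometry, the forecaster expected a new carbon-carbon bond that would still be long, and it expected a carbon-oxygen bond that would be stretched but not yet severed. The forecaster thought that both changes would be about equally advanced and that little energy would be released, so it expected a central transition state.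

The geometry comes first. At the saddle point the calculation gives lengths of 1.85 Å for C8-C4 and 2.02 Å for O9-C6 and 1.62 Å for C8-O9 at the transition state. For what follows, by bond order is meant the Wiberg bond order in the IAO basis, by charge the IAO charge, at B3LYP-D3(BJ)/def2-SVP on the data set's geometries. On how far each bond has come, the calculation finds that C8-C4 has made 58% of its change in bond order at the transition state, that C8-O9 has made 41% of its change in bond order, and that O9-C6 has made 34% of its change in bond order. Over the set, the three forming and breaking bonds have made 45% of their change in bond order on average, and the calculation gives a synchronicity of 0.84 at the transition state. The alkene bond retains a C4-C6 bond order of 1.23 at the transition state.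

The charges on the four ring atoms can be set beside these numbers. The calculation puts 0.45 e on C8 and -0.56 e on O9. On the alkene carbons it puts -0.11 e on C4 and 0.10 e on C6.

Now the energies, for which a convention is needed: energies are given in electronic energy at B3LYP-D3/TZVP in the gas phase, unless something else is named, and a barrier is counted from the separate reactants, each as the data set optimised it on its own. The energies are the RGD1 data set's own, at B3LYP-D3/TZVP; the set assigned the saddle point to this reaction with a trained classifier and reports no path followed from it at a DFT level; bond orders and charges are ours, at B3LYP-D3(BJ)/def2-SVP on the data set's geometries. The calculation gives a barrier of 49.3 kcal/mol in electronic energy at B3LYP-D3/TZVP in the gas phase (above the separate reactants, each as the data set optimised it on its own). Between the two sides it gives a reaction energy of -5.3 kcal/mol in electronic energy at B3LYP-D3/TZVP in the gas phase (between the molecules of the two sides, each as the data set optimised it on its own). For the back reaction it gives a reverse barrier of 54.7 kcal/mol in electronic energy at B3LYP-D3/TZVP in the gas phase (above the product as the data set optimised it on its own).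

The verdicts can then be taken item by item. On the height of the barrier, the blind forecast of 48.0 kcal/mol for the barrier in electronic energy at B3LYP-D3/TZVP in the gas phase (above the separate reactants, each as the data set optimised it on its own) came out 1.3 kcal/mol too low, which counts as a hit. On the position of the saddle point between the two sides, the blind forecast that the transition state would be central holds: the transition state is central. On the new carbon-carbon bond, the blind forecast of 2.05 Å for C8-C4 at the transition state came out 0.20 Å too long. On the carbon-oxygen bond of the acid, the forecast of 1.90 Å for C8-O9 came out 0.28 Å too long. A second calculation, at the more reliable ωB97M-V/def2-TZVP//B3LYP-D3(BJ)/def2-SVP and with each molecule at its lowest located minimum, gives this step a forward barrier of 56.4 kcal/mol.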